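How high is the barrier of the step `C=[CH:8][CH:9](C)NC(C)C(C)[OH:7]>>CC1N[CH:9](C)[O:7]C1C.C=[CH2:8]`, and what do the changing bonds look like at its transition state?

Before any calculation, the forecaster could see the structures and the bonds that change, but it could see no computed number. The drawing of `C=[CH:8][CH:9](C)NC(C)C(C)[OH:7]` shows C9 bonded to a methyl group, to the nitrogen and to the vinyl group through C8. From the nitrogen, a chain of two carbons leads to the hydroxyl oxygen O7, which carries H7. The products are `C[CH:9]1NC(C)C(C)[O:7]1`, a five-membered ring of C9, the nitrogen, two further carbons and O7, and `C=[CH2:8]`. Two bonds form and two break: C8-H7 and C9-O7 are the new bonds, while O7-H7 and C9-C8 are lost. The reacting atoms O7, H7, C8 and C9 make up a ring of four atoms at the transition state.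

The forecaster judged this four-centre arrangement to be orbitally unfavourable and intrinsically costly. It reasoned that the nitrogen on C9 could soften that cost by donating its lone pair as C9-C8 stretched. The departing vinyl unit should then behave like a carbanion taken up by the hydroxyl proton. The tethered O7 should attack the electrophilic C9. The forecaster expected one saddle point, with the heavy-atom reorganisation and the proton transfer roughly synchronous. At that saddle point O7-H7 should be stretched but still present, and C8-H7 should be partly formed. The forecaster concluded that the transition state would be central, since the proton should sit between donor and acceptor and C9-O7 should be only partly made.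

Unless something else is named, an energy here is an electronic energy at ωB97M-V/def2-TZVP on geometries from B3LYP-D3(BJ)/def2-SVP in the gas phase, and a barrier is counted from the minimum at the reactant end of the path. The step carries a reaction energy in electronic energy between the minima at the two ends of the path at ωB97M-V/def2-TZVP//B3LYP-D3(BJ)/def2-SVP in the gas phase that comes to 2.6 kcal/mol. Turning to the climb itself, the barrier in electronic energy above the minimum at the reactant end of the path in the gas phase, always with the saddle point and the minima on both sides as optimised at B3LYP-D3(BJ)/def2-SVP, comes to 64.1 kcal/mol at B3LYP-D3(BJ)/def2-SVP, 70.9 kcal/mol at M06-2X/def2-TZVP and 70.2 kcal/mol at ωB97M-V/def2-TZVP. The blind forecast of 50.0 kcal/mol for the barrier in electronic energy above the minimum at the reactant end of the path at ωB97M-V/def2-TZVP//B3LYP-D3(BJ)/def2-SVP in the gas phase was 20.2 kcal/mol too low.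

The geometry of the saddle point comes next. On the side of the accepting carbon, the optimised structure has C8-H7 measuring 1.28 Å at the transition state, beside C8-H7 measuring 1.09 Å at the product end of the path. The blind forecast of 1.45 Å for C8-H7 at the transition state was 0.17 Å too long. The bond that H7 leaves appears as O7-H7 measuring 1.34 Å, beside O7-H7 measuring 0.97 Å at the reactant end of the path. The blind forecast of 1.25 Å for O7-H7 at the transition state was 0.09 Å too short, which counts as a hit. Among the heavy atoms, the computed structure has C9-C8 measuring 2.39 Å, beside C9-C8 measuring 1.52 Å at the reactant end of the path. The ring-closing contact stands at C9-O7 measuring 2.73 Å at the transition state, beside C9-O7 measuring 1.44 Å at the product end of the path.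

What remains is how far each bond has come. Bond orders are Wiberg bond orders in the IAO basis and charges are IAO charges, at B3LYP-D3(BJ)/def2-SVP. The bond order of C9-O7 at the transition state, 0.08, is smaller than that of C8-H7, 0.56. The bond order of C9-C8 at the transition state, 0.21, is smaller than that of O7-H7, 0.33. C8-H7 has covered 60% of the way to its product bond order at the transition state, and O7-H7 has covered 62% of the way to its product bond order. C9-C8 has covered 79% of the way to its product bond order, and C9-O7 has covered 9% of the way to its product bond order. The changes are less synchronous than the forecaster expected, with C9-O7 lagging well behind the proton transfer. On average the four forming and breaking bonds stand at 52% of their change in bond order, with a synchronicity of 0.72 at the transition state. The blind forecast that the transition state would be central holds: the saddle point is central.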